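What could the forecaster see, and what not? It saw the two drawn structures, the list of bonds that change, and the method to be used; it saw no energy and no geometry. The reaction is `CC(C)[NH:9][O:1][CH2:4]N>>CC(C)[N@H+:9]([O-:1])[CH2:4]N`. In the reactant `CC(C)[NH:9][O:1][CH2:4]N` the carbon C4 is bonded to O1, and O1 is bonded to N9, which bears a hydrogen and the isopropyl group. In the product `CC(C)[N@H+:9]([O-:1])[CH2:4]N` C4 is bonded to N9, which now has a formal positive charge, and O1 has a formal negative charge. C4-N9 forms. C4-O1 breaks. The nitrogen-oxygen bond is drawn on both sides, so the three reacting atoms make a ring of three at the saddle point.

What did the forecaster make of this? The forecaster reasoned that a product with separated charges, unscreened by any solvent, should lie above the neutral reactant. From that it expected a transition state that would look like the product. The forecaster argued that C4 could not stand at a great distance from either anchor atom, since the two anchors are bonded to each other. It expected the two distances to be nearly alike, with the one to oxygen a shade closer. The forecaster thought that the lone pair of the amine nitrogen on C4 would ease the departure from oxygen. The forecaster concluded that the tight three-centre arrangement, the charged product and the loss of the carbon-oxygen bond should nevertheless make the climb costly.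

What has to be known first is where C4 stands at the saddle point. The calculation gives lengths of 2.20 Å for C4-N9 and 2.18 Å for C4-O1 at the transition state.

How far has each bond changed there? A convention is needed for that: by bond order is meant the Wiberg bond order in the IAO basis, by charge the IAO charge, at B3LYP-D3(BJ)/def2-SVP on the data set's geometries. The calculation gives a C4-N9 bond order of 0.22 at the transition state and a C4-O1 bond order of 0.24. On each bond's share of its change: C4-N9 has made 25% of its change in bond order, and C4-O1 has made 81% of its change in bond order. On the two side by side: at the transition state, C4-N9 is less advanced than C4-O1. For the pair as a whole, on average the two forming and breaking bonds stand at 53% of their change in bond order at the transition state.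

Where does the charge sit in that picture? The calculation finds O1 with a charge of -0.71 e, N9 with a charge of -0.22 e and C4 with a charge of 0.06 e.

How high is the saddle point? Here too a convention comes before the number: barriers are counted from the reactant as the data set optimised it on its own; unless something else is named they are given in electronic energy, in the gas phase, at B3LYP-D3/TZVP. The saddle point and the energies, at B3LYP-D3/TZVP, come from the RGD1 data set, which assigned the saddle point to this reaction with a trained classifier and reports no path followed from it at a DFT level; ours, on the data set's geometries, are the bond orders and charges, at B3LYP-D3(BJ)/def2-SVP. The calculation gives a 62.3 kcal/mol barrier in electronic energy at B3LYP-D3/TZVP in the gas phase (above the reactant as the data set optimised it on its own). How do the two sides compare? The calculation gives a reaction energy in electronic energy at B3LYP-D3/TZVP in the gas phase (between the molecules of the two sides, each as the data set optimised it on its own) that comes to 14.8 kcal/mol. For the way back it gives a reverse barrier in electronic energy at B3LYP-D3/TZVP in the gas phase (above the product as the data set optimised it on its own) that comes to 47.6 kcal/mol.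

Now the forecast, item by item. On the forming bond: the blind forecast of 1.95 Å for C4-N9 at the transition state is 0.25 Å shorter than the calculated value. On the breaking bond: the forecast of 1.92 Å for C4-O1 is 0.26 Å shorter than the calculated value. On the look of the saddle point: the blind forecast that the transition state would be late does not hold: the transition state is central. On the height: the blind forecast of 46.0 kcal/mol for the barrier in electronic energy at B3LYP-D3/TZVP in the gas phase (above the reactant as the data set optimised it on its own) lies 16.3 kcal/mol under the calculated value.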